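`CS[C:9]1=[CH:3][C@H:5]2[CH:6]=[CH:7][C@:8]1(C)[C:1](=O)[O:11]2>>CS[c:9]1[c:8](C)[cH:7][cH:6][cH:5][cH:3]1.O=[C:1]=[O:11]`

`CS[C:9]1=[CH:3][C@@H:5]2[O:11][C:1](=O)[C@@:8]1(C(F)(F)F)[CH:7]=[CH:6]2>>O=[C:1]=[O:11].CS[c:9]1[c:8](C(F)(F)F)[cH:7][cH:6][cH:5][cH:3]1`

The pair shown is made of two reactions of a single class: from left to right as drawn, a retro-Diels-Alder loss of carbon dioxide from the bicyclic adduct of a 2-pyrone and an alkyne each time.

In the methyl member and the trifluoromethyl member alike, one bridged bicyclic molecule with a methylsulfanyl group stands on the left-hand side, and two molecules stand on the right-hand side: a substituted benzene and carbon dioxide. The bridge of the left-hand side is a cyclic ester unit that runs from C8 through C1 and O11 to C5. In both members, C8-C1 and C5-O11 break. The atoms C1 and O11 belong to the carbon dioxide on the right-hand side, where O11-C1 rises to a double bond. The atoms C3, C5, C6, C7, C8 and C9 make up the benzene ring. C8-C7, C8-C9, C6-C5 and C5-C3 are drawn single on the left-hand side, and each gains double-bond character as a bond of that ring. C7-C6 and C9-C3, drawn double on the left-hand side, are bonds of that ring as well. No bond on the right-hand side joins two atoms that are unconnected on the left-hand side.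

The one group that changes is the group on C8: methyl in the methyl member, trifluoromethyl in the trifluoromethyl member. On the left-hand side it stands directly on C8, an end of the broken bond C8-C1, and C5, an end of the broken bond C5-O11, lies across the ring from it. On the right-hand side it stands on the ring atom C8, next to C9, which bears the methylsulfanyl group.

The level B3LYP-D3(BJ)/def2-SVP and electronic energy are common to the four reaction energies; which member has the lower, that is the more negative, reaction energy is said only for differences above 1.0 kcal/mol; a reaction energy is, for both members, the difference between the separate, relaxed molecules of the two sides, left-hand side subtracted from right-hand side; the four numbers rest on the structures optimised in the gas phase.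

The methyl member has a reaction energy of -45.5 kcal/mol in the gas phase, the trifluoromethyl member one of -47.6 kcal/mol; the two differ by 2.1 kcal/mol, with the trifluoromethyl member the lower.

Taken in a conductor-like polarizable continuum model of toluene, the reaction energy is -44.0 kcal/mol in the methyl member's case and -46.3 kcal/mol in the trifluoromethyl member's; the difference comes to 2.3 kcal/mol, and the lower value belongs to the trifluoromethyl member.

The trifluoromethyl member's reaction energy less the methyl member's equals the energy of an exchange on paper, in which the trifluoromethyl member's reaction runs forwards and the methyl member's backwards.

The step from the gas phase to the conductor-like model of toluene changes the reaction energy of the methyl member by +1.5 kcal/mol and that of the trifluoromethyl member by +1.3 kcal/mol; the difference was -2.1 kcal/mol and becomes -2.3 kcal/mol: a change of 0.2 kcal/mol.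

In this class, where 326 pairs of 245 reactions are counted, a reaction energy shifts by 1.6 kcal/mol in the median, a difference by 0.1 kcal/mol (sizes only); eight in ten differences change by 0.3 kcal/mol at most; 247 pairs can be ranked in the gas phase, and in the conductor-like model of toluene the ranking is unchanged in 239, reversed in none and lost, as too close, in 8; that count includes this pair.

On a further pair from this class, the difference in the conductor-like model of toluene can be put equal to the one in the gas phase, a rule that is off by 0.3 kcal/mol or less eight times out of ten; the ranking is kept in 239 of 247 ranked pairs; single reaction energies are shifted at least twice as much, 1.6 kcal/mol against 0.1 kcal/mol in the median; whether the continuum model is right in itself, these counts do not say.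

In this pair the difference changes by 0.2 kcal/mol, within the rule's 0.3 kcal/mol; in the gas phase as in the conductor-like model of toluene, the lower reaction energy belongs to the trifluoromethyl member.

How often such an estimate holds was counted on some computed cases of the class; for further cases it may hold less often.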